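I start with what is drawn: `c1coc([C:9](/[CH:7]=[CH:3]/COC[CH:1]=[CH2:8])=[CH2:6])c1>>c1coc([C:9]2=[CH:7][C@@H:3]3COC[C@@H:1]3[CH2:8][CH2:6]2)c1`. The furyl group sits on C9. C9 is double-bonded to the methylene end C6 and singly bonded to C7. C7 is double-bonded to C3. C3 carries a chain of a methylene, an ether oxygen and a second methylene, and that chain ends at C1. C1 is double-bonded to the methylene end C8. I commit to that reading.

The step drawn here, read from left to right, is an intramolecular Diels-Alder reaction.

Two bonds form, C3-C1 and C6-C8. C7-C9 rises to a double bond. C3-C7 drops to a single bond, and so do C9-C6 and C1-C8. The product as drawn holds a five-membered ring with the oxygen in it, fused to a six-membered carbon ring.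

The forecaster reasoned that C6, C9, C7 and C3 would act as the diene and that C1 and C8 would act as the dienophile. It reasoned that both new bonds would form in one continuous stage. The forecaster reasoned that the short tether would hold C1 close to C3. The forecaster thought that C6 and C8 had more freedom. It concluded that C3-C1 should change before C6-C8. The forecaster argued that neither partner was electronically activated. It expected help from the tether. It expected a cost from twisting the ether chain and from lost conjugation between the furyl group and the diene. The forecaster guessed a figure for the barrier from that balance. It expected a transition state of central character, with both bonds partly formed.

Now I turn to the calculation. Energies are given in electronic energy at B3LYP-D3(BJ)/def2-SVP in the gas phase and a barrier is counted from the minimum at the reactant end of the path, unless something else is named. The bond orders are of Wiberg's kind, in the IAO basis and the charges are IAO charges.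

C3-C1 and C6-C8 are the bonds I watch. At 24% of the stretch of the path in which the bonds change, the electronic energy at B3LYP-D3(BJ)/def2-SVP in the gas phase is 13.6 kcal/mol above the minimum at the reactant end of the path, with C3-C1 at 2.52 Å (bond order 0.11), C6-C8 at 2.41 Å (0.17).

How high is the climb? The calculation gives a barrier of 22.4 kcal/mol at ωB97M-V/def2-TZVP//B3LYP-D3(BJ)/def2-SVP in the gas phase, in electronic energy, above the minimum at the reactant end of the path. Beside it stands a barrier of 16.9 kcal/mol at B3LYP-D3(BJ)/def2-SVP in the gas phase, in electronic energy, above the minimum at the reactant end of the path. The blind forecast of 24.0 kcal/mol for the barrier in electronic energy above the minimum at the reactant end of the path at B3LYP-D3(BJ)/def2-SVP in the gas phase lies 7.1 kcal/mol over the calculated value.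

Where does the transition state lie? 42% of the stretch of the path in which the bonds change lies before the transition state. The blind forecast that the transition state would be central does not hold: early or late is judged here by the bond orders: on average the two forming bonds have come 33% of their way at the transition state (early under 40%, late over 60%), which makes it early; the place on the way, in per cent of the stretch, is a second measure.

Do the bonds change together or one after the other? C3-C1 reaches half of its change at 57% of the stretch of the path in which the bonds change, and C6-C8 reaches half of its change at 48% of that stretch. On the sequence: the blind forecast that C3-C1 would change before C6-C8 along the path has the numbers leaning against it: they put C6-C8 ahead, though not by enough on every measure for a firm call.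

How many stages does the path have? The forecast that the path would run in one stage holds: the path has a single stage.

I look at C3-C1 and C6-C8 once more. At 74% of the stretch of the path in which the bonds change, the electronic energy at B3LYP-D3(BJ)/def2-SVP in the gas phase is 2.7 kcal/mol below the minimum at the reactant end of the path, with C3-C1 at 2.03 Å (bond order 0.71), C6-C8 at 1.78 Å (0.87).

The path goes on beyond the point at 74% of that stretch: the energy there is still 38.3 kcal/mol above the minimum at the product end of the path. I note a reaction energy of -41.0 kcal/mol at B3LYP-D3(BJ)/def2-SVP in the gas phase, in electronic energy, between the minima at the two ends of the path.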